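Take the step as drawn: `CC(C)(C1=NN([C@@H](c2ccc(c(OC[CH:9]=[CH2:8])[c:1]2)F)C1)c1cccc(c1)Cl)C>>N1([C@H](CC(=N1)C(C)(C)C)c1ccc(F)c2OC[C@@H:9]([CH2:8])[c:1]21)c1cc(Cl)ccc1`. Start with C1, the ring carbon that carries the unpaired electron in the reactant. One neighbour of C1 bears the allyl group's ether oxygen. The other neighbour bears the five-membered nitrogen ring, with its chlorophenyl and tert-butyl groups further out. Fluorine stands on the next ring carbon beyond the oxygen-bearing one. Now the allyl group: a methylene carbon joins the oxygen to C9, and C9 is double-bonded to the terminal carbon C8.

What has to change, then? C9-C1 forms, and C8-C9 becomes single. No bond breaks in the drawing, and in the product the unpaired electron sits on C8. The change drawn is an attack of an aryl radical on an allyl group that makes a five-membered ring.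

So you have two questions for the transition state. How far apart are C1 and C9 there, and how much has the double bond stretched? At the saddle point you find a C9-C1 distance of 2.31 Å in the transition state and a C8-C9 distance of 1.35 Å at the transition state. For comparison, the reactant has C8-C9 at 1.32 Å at the path's start. On the other side, the product has C8-C9 at 1.49 Å at the path's end and a C9-C1 distance of 1.53 Å at the product end of the path.

What does reaching that geometry cost? Turning to the energies: values are gas-phase free energy (1 atm, 298 K, Grimme's treatment of low modes), measured from the starting minimum. The source of both geometries and energies is the neural network potential OrbMol v2. How high is the step? It has a barrier that comes to 3.8 kcal/mol. And where does it finish? The computation yields a reaction energy of -31.0 kcal/mol from start to end of the path. The path was traced from one initial conformer. The potential approximates ωB97M-V with def2-TZVPD.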